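Faced with `c1cc(N2CCN(CC2)CCN(C)C)ccc1C(=O)/[CH:2]=[CH:3]/c1cc2c(cccc2)o1.[cH:4]1[cH:5]o[cH:7][cH:9]1>>c1ccc2c(cc([C@@H:3]3[C@@H:7]4O[C@@H:5]([CH:4]=[CH:9]4)[C@H:2]3C(=O)c3ccc(N4CCN(CCN(C)C)CC4)cc3)o2)c1`, the forecaster pictured the furan as a poor four-carbon partner for the double bond C2-C3. Read left to right, the step is a Diels-Alder reaction. Two bonds form between the partners, C3-C7 and C2-C5. C2-C3 drops to a single bond, as do C7-C9 and C4-C5, while C9-C4 turns into a double bond. In the product the ring oxygen bridges C5 and C7.

The forecaster saw the structures, the bonds that change, the method and what was asked, but no number. It reasoned that the furan would give up the stabilisation of its ring on reaction. The forecaster judged the double bond to be only moderately activated. It expected the ketone to withdraw electrons from that bond. It also argued that the piperazine nitrogen para on the aryl ring would push density into the carbonyl and weaken this effect. The benzofuranyl group on C3 was thought to lose its conjugation with the alkene on reaction. That loss should raise the barrier relative to a simple vinyl ketone. Dispersion contact between the partners was thought to offset part of this. The forecaster concluded that polar assistance would be weak.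

For the two forming bonds, the forecaster reasoned that the imbalance would follow the polarisation of the enone. It thought C3 the electrophilic end of that unit, and it expected the nucleophilic carbon C7 of the furan to bond there first. Negative charge should then build at C2, where the carbonyl could stabilise it. The forecaster concluded that C3-C7 would be the shorter forming bond at the saddle point and that C2-C5 would be the longer one.

Now the calculation. The energies and geometries come from a neural network potential, OrbMol v2. The potential imitates ωB97M-V/def2-TZVPD. Energies and geometries both include a correction from a small network taught on related steps at the potential's target DFT level. The zero is the separated molecules, with gas-phase electronic energy. For this pair of molecules the climb comes out as a 16.5 kcal/mol barrier. The blind forecast of 22.0 kcal/mol for the barrier lay 5.5 kcal/mol too high. The same step carries a -12.1 kcal/mol reaction energy between the separate, relaxed molecules of the two sides. The path started from a single initial conformer.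

The structure of the saddle point comes next. GFN2-xTB supplied both the charges and the Wiberg bond orders. The two new bonds show a C3-C7 bond order of 0.39 in the transition structure and a C2-C5 bond order of 0.34. Within the substrate and the furan the same structure has a C2-C3 bond order of 1.37, a C7-C9 bond order of 1.29 and a C4-C5 bond order of 1.30. Across the furan ring one also finds a C9-C4 bond order of 1.56.

The product has C3-C7 of length 1.57 Å at the path's end and a C2-C5 distance of 1.57 Å at the path's product end. The computed saddle point shows C3-C7 at 2.06 Å. The guess of 2.08 Å for C3-C7 came out 0.02 Å too long. Next comes a C2-C5 distance of 2.14 Å at the saddle point, and the forecast of 2.40 Å for C2-C5 turned out 0.26 Å too long.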